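Before any number is quoted, what do the drawn structures say? In `c1ccc([CH2:2]/[CH:3]=[CH:9]\[CH:8]=[CH2:4])cc1` the carbon C2 carries a phenyl ring, the hydrogen H2 and the chain carbon C3. From C3 the chain runs through C9 and C8 to the terminal methylene carbon C4, with double bonds drawn at C3-C9 and C8-C4. In the product `c1ccc(/[CH:2]=[CH:3]\[CH:9]=[CH:8]/[CH3:4])cc1` the former H2 sits on C4, which has turned into a methyl group. So H2-C2 breaks and H2-C4 forms. C2-C3 rises to a double bond, C9-C8 rises to a double bond. C3-C9 drops to a single bond, and C8-C4 drops to a single bond. The phenyl ring now stands next to the double bond at C2.

How high is the saddle point of this hydrogen shift, and counted in what, from where? A convention has to be fixed: what follows is electronic energy at ωB97M-V/def2-TZVP on geometries from B3LYP-D3(BJ)/def2-SVP in the gas phase wherever nothing else is named, with each barrier counted from the reactant at its lowest located minimum. On those terms the hydrogen shift has a 37.8 kcal/mol barrier in electronic energy above the reactant at its lowest located minimum at ωB97M-V/def2-TZVP//B3LYP-D3(BJ)/def2-SVP in the gas phase.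

Is that the only starting point available? The path itself ends in a minimum of its own on the reactant side, and from there the calculation finds a 35.7 kcal/mol barrier in electronic energy above the minimum at the reactant end of the path at ωB97M-V/def2-TZVP//B3LYP-D3(BJ)/def2-SVP in the gas phase.

What does the kind of energy do to the number? As a start, going from electronic energy to electronic energy with zero-point energy at B3LYP-D3(BJ)/def2-SVP in the gas phase lowers the barrier, counted from the reactant at its lowest located minimum, by 2.9 kcal/mol. One kind further, going from electronic energy to enthalpy at B3LYP-D3(BJ)/def2-SVP in the gas phase lowers the barrier, counted from the reactant at its lowest located minimum, by 3.7 kcal/mol. With the harmonic entropy included, the result is a 36.8 kcal/mol barrier in free energy (harmonic, 1 atm) above the reactant at its lowest located minimum at ωB97M-V/def2-TZVP//B3LYP-D3(BJ)/def2-SVP in the gas phase.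

How are the soft vibrations to be handled? In the treatment after Grimme each vibration's entropy is placed between that of a harmonic oscillator and that of a free rotor, closer to the rotor the softer the vibration, while zero-point energy and enthalpy remain harmonic. Treated this way, the climb comes out as a 36.0 kcal/mol barrier in free energy (low modes after Grimme, 1 atm) above the reactant at its lowest located minimum at ωB97M-V/def2-TZVP//B3LYP-D3(BJ)/def2-SVP in the gas phase.

What is left to ask is the standard state, and there the computed value is a 36.0 kcal/mol barrier in free energy (low modes after Grimme, 1 M) above the reactant at its lowest located minimum at ωB97M-V/def2-TZVP//B3LYP-D3(BJ)/def2-SVP in the gas phase.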